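`F[B-:9](F)([CH2:8][CH:5]=[CH2:6])[N+:3](Cc1ccccc1)=[CH2:1]`

Six atoms make up the ring in which the bonds change: C1, N3, B9, C8, C5 and C6. For the benzyl member the step is drawn as `F[B-:9](F)([CH2:8][CH:5]=[CH2:6])[N+:3](Cc1ccccc1)=[CH2:1]>>F[B:9](F)[N:3](Cc1ccccc1)[CH2:1][CH2:6][CH:5]=[CH2:8]`. C6-C1 forms and C8-B9 breaks. In the same step C5-C8 rises to a double bond, while C6-C5 and N3-C1 each drop to a single bond. The three-carbon chain of C8, C5 and C6 thus leaves B9 and ends up on C1 through its other end.

What is changed between the two reactions? The benzyl reactant is `F[B-:9](F)([CH2:8][CH:5]=[CH2:6])[N+:3](Cc1ccccc1)=[CH2:1]`, and the other member is `COC(=O)C[N+:3]([B-:9](F)(F)[CH2:8][CH:5]=[CH2:6])=[CH2:1]`. Only the group on N3 differs: benzyl in one, (methoxycarbonyl)methyl in the other. N3 is itself one of the six ring atoms and carries the double bond to C1. The group stands outside the ring, and none of its own bonds is drawn as changing.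

Two things are open. Does this group alter the height of the barrier? And does it alter the bonds that are changing at the transition state?

The height comes now. Unless the sentence names something else, read every energy as electronic energy at ωB97M-V/def2-TZVP on geometries from B3LYP-D3(BJ)/def2-SVP in the gas phase and every barrier as measured from the reactant at its lowest located minimum. In the calculation, from the (methoxycarbonyl)methyl member to the benzyl member the barrier in electronic energy above the reactant at its lowest located minimum at ωB97M-V/def2-TZVP//B3LYP-D3(BJ)/def2-SVP in the gas phase goes up by 2.4 kcal/mol, from 7.1 kcal/mol to 9.5 kcal/mol.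

Now the transition states. In each member the calculation has the six reacting atoms in a chair. C1 is bonded directly to N3. How long is C6-C1 in each member, and how far has it come? B9 is bonded directly to N3 as well. What then of C8-B9, and how evenly do the two bonds change? The bond orders are of Wiberg's kind, in the IAO basis, at B3LYP-D3(BJ)/def2-SVP. For these questions, the two members are about the same in the C6-C1 distance, the C8-B9 distance, the mean share of their change in bond order that the two forming and breaking bonds have made and the synchronicity, all at the transition state.

Where along the path does the saddle point stand? In the computed paths, the transition state is early in both members.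

Where does the step end? The products are `[CH2:8]=[CH:5][CH2:6][CH2:1][N:3](Cc1ccccc1)[B:9](F)F` and `[CH2:8]=[CH:5][CH2:6][CH2:1][N:3](CC(=O)OC)[B:9](F)F`. The formal charges of the reactants on B9 and N3 are gone, and the chain now ends in a double bond, C5-C8. How does the energy of the step compare between the members? For the computed step, the reaction energy in electronic energy between the reactant and the product, each at its lowest located minimum at ωB97M-V/def2-TZVP//B3LYP-D3(BJ)/def2-SVP in the gas phase for the (methoxycarbonyl)methyl member, -27.0 kcal/mol, is lower than that for the benzyl member, -25.0 kcal/mol.

The method that supplied the geometries offers one further pair of barriers, and with it the barrier in electronic energy above the reactant at its lowest located minimum at B3LYP-D3(BJ)/def2-SVP in the gas phase for the (methoxycarbonyl)methyl member, 4.4 kcal/mol, is lower than that for the benzyl member, 5.8 kcal/mol.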